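`O=[C:5]=[CH:1]Cl.C1[CH:2]=[CH:4]1`

Which bonds have to be made and which broken between C1, C2, C4 and C5 in `O=[C:5]=[CH:1]Cl.C1[CH:2]=[CH:4]1>>O=[C:5]1[C@@H:1](Cl)[C@@H:4]2C[C@H:2]12`? The step drawn here, read from left to right, is a [2+2] cycloaddition of a ketene with an alkene to a cyclobutanone. On the left you have two molecules. The ketene carries a chlorine and a hydrogen on C1, and C1 is doubly bonded to C5, which holds the oxygen. Its partner is cyclopropene: a ring of three carbons, with C2 and C4 joined by the double bond, one hydrogen on each, and a methylene carbon closing the ring. What stands on the right? One molecule, a cyclobutanone sharing C2-C4 with a three-membered ring. Which bonds are new? C1-C4 forms and C5-C2 forms, and the four-membered ring runs C1, C4, C2, C5. What is gone? No pair of atoms comes apart: C1-C5 drops to a single bond, and C2-C4 drops to a single bond. The drawing gives C1, C2 and C4 a defined configuration in the product. All energies are electronic energies in the gas phase; only the level of the energy changes: the geometries are those of B3LYP-D3(BJ)/def2-SVP; each reaction energy is taken between the separate, relaxed molecules of the two sides. This step's reaction energy is -55.0 kcal/mol at B3LYP/def2-SVP and -60.0 kcal/mol at B3LYP-D3(BJ)/def2-SVP; the shift is -5.0 kcal/mol. Over 85 counted steps of this class, the median shift is -6.2 kcal/mol, with eight of ten between -7.5 kcal/mol and -5.0 kcal/mol; this step is among those counted and lies at the upper end of that span. On a further step of the class, its reaction energy at B3LYP/def2-SVP less 6.2 kcal/mol stands for the one at B3LYP-D3(BJ)/def2-SVP, usually to within 1.3 kcal/mol, as far as that span reaches from the median; the margin is on the shift between the two levels alone, not on how accurate either level is. Worked on this step, -55.0 kcal/mol less 6.2 kcal/mol makes -61.2 kcal/mol, against -60.0 kcal/mol at B3LYP-D3(BJ)/def2-SVP; the difference, 1.2 kcal/mol, is inside the margin.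

How often such an estimate holds was counted on some computed cases of the class; for further cases it may hold less often.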